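`C[CH:2]=[N+:5]=[N-:1].COC(=O)C[C:8]#[CH:9]>>COC(=O)C[C:8]1=[CH:9][N:1]=[N:5][C@@H:2]1C`

`COC(=O)[CH:2]=[N+:5]=[N-:1].COC(=O)C[C:8]#[CH:9]>>COC(=O)C[C:8]1=[CH:9][N:1]=[N:5][C@@H:2]1C(=O)OC`

The two reactions shown share their class: either one, taken from left to right as drawn, is a 1,3-dipolar cycloaddition of a diazo compound to an alkyne.

The one change between the two drawings is the group on C2: a methyl group in the methyl member, a methoxycarbonyl group in the methoxycarbonyl member. On the left-hand side of each reaction stand two molecules. One is the diazo compound, a chain of C2, N5 and N1 with C2 double-bonded to N5, a positive formal charge on N5 and a negative one on N1. The other is the alkyne with its triple bond C8-C9: C9 is the terminal carbon, and C8 carries a methylene group with a methyl ester on it. On the right-hand side of each reaction stands one molecule, a five-membered ring of C2, N5, N1, C9 and C8 with no formal charges. Two bonds are new on the right: C2-C8 forms and N1-C9 forms. C2-N5 drops to a single bond, and C8-C9 drops to a double bond. The changed group stands directly on an atom whose bonds change: on the diazo carbon C2 on the left, and on the ring carbon C2 on the right, where the new bond to C8 ends.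

Structures are not part of the comparison: reactants and products are those of B3LYP-D3(BJ)/def2-SVP, and so are the harmonic frequencies; lower means further towards the negative; at 1.0 kcal/mol or less apart, two reaction energies are too close to call; a reaction energy is, for both members, the difference between the separate, relaxed molecules of the two sides, left-hand side subtracted from right-hand side; what is compared throughout is the reaction energy at B3LYP-D3(BJ)/def2-SVP in the gas phase; each free energy is that of ideal gases at 1 atm and 298.15 K; a product that is one molecule has less free motion than the two reactants had, and only the free energy counts that loss of entropy.

In electronic energy the methyl member shows a reaction energy of -59.0 kcal/mol, the methoxycarbonyl member one of -50.3 kcal/mol; the difference comes to 8.7 kcal/mol, and the lower value belongs to the methyl member.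

The methyl member's reaction energy in free energy amounts to -39.8 kcal/mol, the methoxycarbonyl member's to -32.3 kcal/mol; the methyl member's reaction energy is the lower of the two, by 7.5 kcal/mol.

The methoxycarbonyl member's reaction energy less the methyl member's equals the energy of an exchange on paper, in which the methoxycarbonyl member's reaction runs forwards and the methyl member's backwards.

The step from electronic energy to free energy changes the reaction energy of the methyl member by +19.2 kcal/mol and that of the methoxycarbonyl member by +18.0 kcal/mol; the difference between the two changes by 1.2 kcal/mol, from +8.7 kcal/mol to +7.5 kcal/mol.

For this class the count runs over 329 pairs, which draw on 315 reactions: one reaction energy shifts by 17.5 kcal/mol and a pair's difference by 0.5 kcal/mol (median sizes); in eight pairs out of ten the difference changes by 1.3 kcal/mol at most; a lower member can be named in electronic energy in 261 pairs: in free energy the same member is lower in 231, the other in none, and the call is too close in 30; this pair was itself counted.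

In the case of one more pair from this class, the difference in electronic energy serves as the estimate in free energy, to within 1.3 kcal/mol eight times out of ten; the ranking is kept in 231 of 261 ranked pairs; the 0.5 kcal/mol of a difference compares with 17.5 kcal/mol for a reaction energy on its own: at least double; what is measured is the change of the kind of energy, not the error of the harmonic treatment.

Held against that rule, this pair's difference changes by 1.2 kcal/mol, within the rule's 1.3 kcal/mol; in electronic energy as in free energy, the lower reaction energy belongs to the methyl member.

How often such an estimate holds was counted on some computed cases of the class; for further cases it may hold less often.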